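Which bonds have to be made and broken in `COC(OC)[CH2:8][C:7][N:5](C)C>>COC(OC)/[CH:8]=[CH:7]/[N:5](C)C`? H8-C7 is the new bond, and H8-C8 is the one that is lost. The step drawn here, read from left to right, is a 1,2-shift of hydrogen in a singlet carbene. What are you looking at on the left? The reactant is `COC([CH2:8][C:7][N:5](C)C)OC`, and its carbene centre is C7, a carbon with two neighbours as drawn, C8 and N5, and no hydrogen on it. N5 carries two methyl groups. Now look one atom along the chain: C8 is a methylene carbon that holds H8 and a second hydrogen, and its other neighbour is a carbon with two methoxy groups and one hydrogen. And on the right? The product is `COC(/[CH:8]=[CH:7]/[N:5](C)C)OC`, an alkene with no carbene centre left. You can see that H8 passes from C8 to C7, and C7 now bears the former H8, N5 and C8. C8-C7 rises to a double bond. On C8 you now count one hydrogen, beside the carbon with the two methoxy groups. The drawing puts N5 and that carbon on opposite sides of the double bond, trans to each other. Both levels are run on one set of geometries, from B3LYP-D3(BJ)/def2-SVP; each reaction energy is taken between the reactant and the product, each at its lowest located minimum; electronic energies in the gas phase are used throughout. For this step the calculation gives a reaction energy of -32.4 kcal/mol at M06-2X/def2-TZVP and of -30.5 kcal/mol at ωB97M-V/def2-TZVP; that is a shift of +1.9 kcal/mol. Among the 117 steps counted for this class, the same change of level shifts the reaction energy by +2.5 kcal/mol in the median, by +1.8 kcal/mol to +3.1 kcal/mol in eight of ten; this step is among those counted and lies inside that span. On a further step of the class, add 2.5 kcal/mol to the value at M06-2X/def2-TZVP, and the result estimates its reaction energy at ωB97M-V/def2-TZVP; the margin is 0.7 kcal/mol, as far as that span reaches from the median; what the margin covers is the shift's spread among the counted steps, not the error of either level. On this step: -32.4 kcal/mol plus 2.5 kcal/mol gives -29.9 kcal/mol; the value computed at ωB97M-V/def2-TZVP is -30.5 kcal/mol, a gap of 0.6 kcal/mol, inside the margin.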